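In `C[N-:8][N+:6]#[C:5]C(F)(F)F.O=C(C(F)(F)F)[CH:7]=[CH2:2]>>C[N:8]1[N:6]=[C:5](C(F)(F)F)[CH2:2][C@@H:7]1C(=O)C(F)(F)F` the bonds to be made are C5-C2 and N8-C7, and the bonds to be reduced in order are C5-N6 and C2-C7. As drawn, from left to right, this step is a 1,3-dipolar cycloaddition of a nitrile imine to an alkene. The nitrile imine `C[N-:8][N+:6]#[C:5]C(F)(F)F` is an open chain: a methyl group on N8, N8 joined to N6, N6 joined by a triple bond to C5, and a trifluoromethyl group on C5. As drawn, N8 carries the negative formal charge, N6 carries the positive one, and C5 bears no hydrogen. The alkene `[CH2:2]=[CH:7]C(=O)C(F)(F)F` is a ketone with a vinyl group on one side of its carbonyl carbon and a trifluoromethyl group on the other. Its double bond runs between C7, which is joined to the carbonyl carbon and bears one hydrogen, and C2, a methylene end bearing two hydrogens. The partners meet at two pairs of atoms: C5, at one end of the three-atom unit of the chain, is paired with the methylene end C2, and N8, at the other end, is paired with C7. C5-N6 drops to a double bond, and C2-C7 drops to a single bond. The N8-N6 bond is drawn single on both sides of the arrow. Both formal charges are gone in the product, which is neutral as drawn. What is new in `C[N:8]1[N:6]=[C:5](C(F)(F)F)[CH2:2][C@@H:7]1C(=O)C(F)(F)F` is a five-membered ring of N8, N6, C5, C2 and C7, closed by the new bonds C5-C2 and N8-C7. In that ring C5 bears the trifluoromethyl group and a double bond to N6, and C7 is a stereocentre bearing the trifluoroacetyl group and one hydrogen. Both barriers are electronic energies in the gas phase, counted from the complex of the two partners, on geometries from B3LYP-D3(BJ)/def2-SVP. From the separated molecules this step's barrier at M06-2X/def2-TZVP reads 0.9 kcal/mol; they first bind to a complex 5.3 kcal/mol below them, and from that complex the barriers here are counted. -0.8 kcal/mol: by so much this step's barrier moves from M06-2X/def2-TZVP, 6.2 kcal/mol, to ωB97M-V/def2-TZVP, 5.4 kcal/mol. That move has a median of -1.0 kcal/mol in its class (285 steps computed alike) and runs from -1.4 kcal/mol to -0.5 kcal/mol in eight of ten: this step lies inside that span. What to allow for on a next step of this class computed alike: 0.5 kcal/mol around the barrier at M06-2X/def2-TZVP with the class's median added, as in eight of ten or more of these steps. For this step the sum is 5.2 kcal/mol and the barrier at ωB97M-V/def2-TZVP 5.4 kcal/mol: 0.2 kcal/mol apart, within the allowance; with nothing added the two barriers lie 0.8 kcal/mol apart; this step is itself among the 285 steps counted.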